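`C[CH2:7][OH:1].COCC(C)(C)[CH:3]=[O:4]>>C[CH:7]=[O:1].COCC(C)(C)[CH2:3][OH:4]`

`C[CH2:7][OH:1].CC(C)(CC#N)[CH:3]=[O:4]>>C[CH:7]=[O:1].CC(C)(CC#N)[CH2:3][OH:4]`

One class holds both reactions shown: taken from left to right as drawn, either one is an uncatalysed transfer of two hydrogens from an alcohol to a carbonyl group.

Single change between the two: the methoxymethyl member carries a methoxymethyl group where the cyanomethyl member carries a cyanomethyl group. Both groups are joined through their methylene carbon, the one bearing a methoxy oxygen, the other a cyano group. Left-hand side, in each reaction: ethanol, with C7 bearing H7 and O1 bearing H1, and an aldehyde, with its carbonyl group C3=O4. Right-hand side: acetaldehyde and a primary alcohol, whose carbinol carbon is C3. Bonds present on the right and absent on the left: H7-C3 and H1-O4. Bonds gone: H7-C7 and O1-H1. Also, as drawn, C7-O1 rises to a double bond and C3-O4 drops to a single bond. All of this is the same for both members. Where the changed group sits: on the quaternary carbon joined to C3, so next to a reacting atom and on none of them. Its place is the same on both sides, in the aldehyde on the left and in the alcohol on the right. Ethanol and acetaldehyde, the molecules holding C7 and O1, do not contain it.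

Lower means further towards the negative; at 1.0 kcal/mol or less apart, two reaction energies are too close to call; what is compared throughout is the reaction energy at B3LYP-D3(BJ)/def2-SVP in the gas phase; for both members the reaction energy is taken between the separate, relaxed molecules of the two sides, right-hand side less left-hand side; neither kind of energy has structures of its own: structures and harmonic frequencies are those of B3LYP-D3(BJ)/def2-SVP; in the free energies the temperature is 298.15 K and each molecule is an ideal gas at 1 atm.

In electronic energy the methoxymethyl member shows a reaction energy of -4.0 kcal/mol, the cyanomethyl member one of -1.5 kcal/mol; the methoxymethyl member's reaction energy is the lower of the two, by 2.5 kcal/mol.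

The methoxymethyl member's reaction energy in free energy amounts to -3.3 kcal/mol, the cyanomethyl member's to -1.5 kcal/mol; the two differ by 1.8 kcal/mol, with the methoxymethyl member the lower.

The difference, the cyanomethyl member's reaction energy less the methoxymethyl member's, is itself a reaction energy: that of a formal exchange, the cyanomethyl member's reaction run forwards and the methoxymethyl member's run backwards.

As the kind of energy changes, the methoxymethyl member's reaction energy shifts by +0.7 kcal/mol, the cyanomethyl member's by 0.0 kcal/mol; with its sign, the difference is +2.5 kcal/mol before and +1.8 kcal/mol after the change, 0.7 kcal/mol apart.

In this class, where 242 pairs of 215 reactions are counted, the median sizes are 0.9 kcal/mol for the shift of a reaction energy and 0.4 kcal/mol for the change of a difference; in eight pairs out of ten the change stays at 0.9 kcal/mol or less; a lower member is named in electronic energy in 153 pairs; in free energy that member stays lower in 142, gives way in none, and the call is too close in 11; that count includes this pair.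

Given a further pair from this class, take the difference as it stands in electronic energy and use that value in free energy: eight pairs out of ten stay within 0.9 kcal/mol; the ranking is kept in 142 of 153 ranked pairs; for a single reaction energy the median shift is 0.9 kcal/mol, two times the difference's 0.4 kcal/mol or more; whether the harmonic treatment is right in itself, these counts do not say.

In this pair the difference changes by 0.7 kcal/mol, within the rule's 0.9 kcal/mol; the methoxymethyl member stays the lower member, in electronic energy and in free energy.

How often such an estimate holds was counted on some computed cases of the class; for further cases it may hold less often.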